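`CC[N+:3](=[CH2:6])[O-:2].CCOC[C:7]#[CH:8]`

What happens to the barrier of this ring closure when the group on the side chain of the alkyne is changed?

Let us start with the one place that varies. Every member joins the same partner, `C=[N+]([O-])CC`, to a terminal alkyne. The substituted alkyne carbon, C7, bears a methylene carbon, and that methylene carbon carries the group being tried. Five groups stand there: ethoxy in `C#CCOCC`, oxazol-2-yl in `C#CCc1ncco1`, methoxymethyl in `C#CCCOC`, methoxycarbonyloxy in `C#CCOC(=O)OC` and 3-furyl in `C#CCc1ccoc1`.

Here is the step as drawn for the ethoxy member: `CC[N+:3](=[CH2:6])[O-:2].CCOC[C:7]#[CH:8]>>CCOC[C:7]1=[CH:8][O:2][N:3](CC)[CH2:6]1`.

Read it from left to right. O2 and C6 are the two ends of the partner, with N3 between them, and C7 and C8 are the two alkyne carbons. Two bonds form, C6-C7 and O2-C8, and a ring closes. C6-N3 drops to a single bond, and C7-C8, drawn triple in the alkyne, is drawn double in the product. In every member the reacting atoms C6, C7, C8, O2 and N3 form a ring of five atoms at the transition state.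

The group that varies stands outside that ring, with the methylene carbon between it and C7. C8 keeps its hydrogen. As drawn, the five members can be sorted by the atom bonded to the methylene carbon. In the ethoxy and methoxycarbonyloxy members it is an oxygen, bonded on its other side to an ethyl carbon in the first and a carbonyl carbon in the second. In the other three it is a carbon: a chain carbon in the methoxymethyl member and a ring carbon in the oxazol-2-yl and 3-furyl members. Each of those two rings has five atoms. The oxazol-2-yl ring is attached at the carbon between its nitrogen and its oxygen, and the 3-furyl ring at a carbon with two carbon neighbours.

Two questions are open now. How high is the barrier in each member? And which other quantity changes from member to member along with it?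

A word on the energies: unless something else is named, an energy here is an electronic energy at ωB97M-V/def2-TZVP on geometries from B3LYP-D3(BJ)/def2-SVP in the gas phase and a barrier is counted from the complex of the two partners. The calculation sets the ethoxy member beside the oxazol-2-yl member: the barrier in electronic energy above the complex of the two partners at ωB97M-V/def2-TZVP//B3LYP-D3(BJ)/def2-SVP in the gas phase for the ethoxy member, 17.2 kcal/mol, is lower than that for the oxazol-2-yl member, 19.4 kcal/mol. Now take the methoxymethyl and methoxycarbonyloxy members as a pair: the barrier in electronic energy above the complex of the two partners at ωB97M-V/def2-TZVP//B3LYP-D3(BJ)/def2-SVP in the gas phase for the methoxycarbonyloxy member, 18.5 kcal/mol, is lower than that for the methoxymethyl member, 20.9 kcal/mol. That leaves the 3-furyl member, with a barrier for the 3-furyl member of 20.3 kcal/mol in electronic energy above the complex of the two partners at ωB97M-V/def2-TZVP//B3LYP-D3(BJ)/def2-SVP in the gas phase. Across the five stands a range of 3.7 kcal/mol between the lowest and the highest value of the barrier in electronic energy above the complex of the two partners at ωB97M-V/def2-TZVP//B3LYP-D3(BJ)/def2-SVP in the gas phase in the series.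

We can now take the other quantities one at a time, beginning with the energy of the whole step. Computed for the five members, in rising order of the reaction energy in electronic energy between the minima at the two ends of the path at ωB97M-V/def2-TZVP//B3LYP-D3(BJ)/def2-SVP in the gas phase: the ethoxy member, -45.8 kcal/mol, and the methoxycarbonyloxy member, -45.1 kcal/mol, about the same; the oxazol-2-yl member, -43.6 kcal/mol, and the 3-furyl member, -43.5 kcal/mol, and the methoxymethyl member, -42.7 kcal/mol, about the same.

Does the reaction energy go along with the barrier here?

Among the five members, in every pair that differs in both, the lower barrier in electronic energy above the complex of the two partners at ωB97M-V/def2-TZVP//B3LYP-D3(BJ)/def2-SVP in the gas phase goes with the lower reaction energy between the minima at the two ends of the path; in two further pairs the barrier differs though the reaction energy does not.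

Now to the transition state itself. For the terms used from here on, the bond orders are of Wiberg's kind, in the IAO basis and the charges are IAO charges, at B3LYP-D3(BJ)/def2-SVP. The transition state is early in all five members.

How far have the two new bonds come in the ethoxy member? In that structure C6-C7 stands at 33% of its change in bond order at the transition state of the ethoxy member, and O2-C8 stands at 29% of its change in bond order. C6-C7 and O2-C8 are about equally far along at the transition state of the ethoxy member. For the oxygen-bound partner in the same group of members, C6-C7 and O2-C8 are about equally far along at the transition state of the methoxycarbonyloxy member.

Then there is the charge on C7, the reacting carbon bonded to the methylene carbon that carries each group. The optimised structures have C7 with a charge of -0.12 e at the transition state of the ethoxy member, C7 with a charge of -0.09 e at the transition state of the oxazol-2-yl member and C7 with a charge of -0.09 e at the transition state of the methoxymethyl member. The other two members show C7 with a charge of -0.11 e at the transition state of the methoxycarbonyloxy member and C7 with a charge of -0.08 e at the transition state of the 3-furyl member.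

Does the charge on C7 go along with the barrier here?

Among the five members, in every pair that differs in both, the lower barrier in electronic energy above the complex of the two partners at ωB97M-V/def2-TZVP//B3LYP-D3(BJ)/def2-SVP in the gas phase goes with the more negative charge on C7 at the transition state; in three further pairs the barrier differs though that charge does not.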